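The groups at the reacting atoms can be read straight off the drawing: `O=[c:6]1[o:2][n:5][c:9]([CH2:3]CCc2ccccc2)[o:7]1>>O=[C:6]=[O:2].c1ccc(CC[CH2:3][N:5]=[C:9]=[O:7])cc1`. On the left stands the starting material, `O=[c:6]1[o:2][n:5][c:9]([CH2:3]CCc2ccccc2)[o:7]1`; on the right stand the two products, `O=C=O` and `O=C=NCCCc1ccccc1`. As drawn, from left to right, this step is a loss of carbon dioxide from a dioxazolone to an isocyanate (the Lossen type).

The starting molecule holds a five-membered ring made of C6, O2, N5, C9 and O7. C6 is a carbonyl carbon: it carries an oxygen outside the ring and sits between the two ring oxygens, O2 and O7. O2 is joined to N5, and O7 is joined to C9. N5 and C9 are joined to each other by the double bond of the ring. N5 carries no substituent of its own, and neither ring oxygen carries one. The one substituent on the ring stands on C9, and it is a plain alkyl chain. C3 is a methylene carbon attached directly to C9, two further methylene groups continue the chain, and a phenyl ring ends it. Three methylene groups therefore separate C9 from the phenyl ring.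

Now compare the two sides of the drawing. On the right, C3 is attached to N5, whereas on the left it is attached to C9. C3-N5 forms and C3-C9 breaks, so the chain moves from a ring carbon to the neighbouring ring nitrogen. N5-O2 breaks and C6-O7 breaks, so the ring opens at two places and comes apart into two fragments. That makes one bond that forms and three that break. The fragment with C6, O2 and the carbonyl oxygen leaves as carbon dioxide, and O2-C6 rises to a double bond. The fragment with N5, C9 and O7 stays on the chain, and C9-O7 rises to a double bond. C9 now carries double bonds to both N5 and O7. The phenyl ring and the two inner methylene groups carry no labels and appear unchanged on the right.

Energies are electronic, at B3LYP-D3(BJ)/def2-SVP in the gas phase, counted from the minimum at the reactant end of the path; how far a bond has come means the share made of its change in Wiberg bond order between the path's two ends. The barrier comes to 38.7 kcal/mol, the reaction energy to -42.3 kcal/mol. The saddle point in numbers: C3-N5 2.21 Å (bond order 0.14), C3-C9 1.57 Å (bond order 0.82), N5-O2 1.93 Å (bond order 0.35) and C6-O7 2.21 Å (bond order 0.16). At the saddle point the four forming and breaking bonds have come 46% of their way on the mean; its class, 65 steps computed alike, has a median of 45%, with eight of ten from 44% to 46%: this step lies at the upper edge of that span, within a point of its end. Up to a reaction energy of -46.0 kcal/mol, their median, these steps make up the more downhill half, with saddle points at a median of 45%; the other half at 46%: within a point of each other: in this class the two halves do not part; this step is of the less downhill half. Taken class by class, 87 classes computed alike: the classes' saddle points lie at a median of 27% in the third with the most downhill median reaction energies (-107.9 kcal/mol to -31.5 kcal/mol), 39% in the middle third, 51% in the third at the uphill end (-9.5 kcal/mol to +39.7 kcal/mol); this step's class, at -46.0 kcal/mol, belongs to the first third; for related steps textbooks know this direction, the more downhill the earlier the saddle point, as the Hammond postulate. On a next step of this step's class allow for one point to either side of the class's median: eight of ten or more of its steps lie within that.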